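`CC(C)[N:4]=[N+:8]=[N-:3].C/[CH:7]=[CH:9]\[N+](=O)[O-]`

Question: what does exchanging the nitro group on C9 for a trifluoromethoxy group do to the barrier of this azide cycloaddition and to its transition state?

Answer: both reactions start from the same azide, `CC(C)[N:4]=[N+:8]=[N-:3]`, whose end atoms are N4, which carries the isopropyl group, and N3. The alkene partner carries a methyl group on C7 and the varied group on C9, with the two groups cis. The nitro alkene is `C/C=C\[N+](=O)[O-]` and the trifluoromethoxy alkene is `C/C=C\OC(F)(F)F`. As drawn, the nitro member runs `CC(C)[N:4]=[N+:8]=[N-:3].C/[CH:7]=[CH:9]\[N+](=O)[O-]>>CC(C)[N:4]1[N:8]=[N:3][C@H:7](C)[C@@H:9]1[N+](=O)[O-]` and the trifluoromethoxy member runs `CC(C)[N:4]=[N+:8]=[N-:3].C/[CH:7]=[CH:9]\OC(F)(F)F>>CC(C)[N:4]1[N:8]=[N:3][C@@H:7](C)[C@H:9]1OC(F)(F)F`. N4-C9 forms and N3-C7 forms, so a ring of five atoms closes. The change therefore sits directly on C9, an atom that gains a bond, and C7 stands next to it.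

The forecaster reasoned that the nitro group would pull down the empty orbital of the alkene. It thought that the filled orbital of the azide would then interact strongly with that orbital. The forecaster expected the fluorines to drain the donating power of the oxygen in the trifluoromethoxy group. It judged that neither orbital pairing would be particularly good in that member. The forecaster expected a barrier near that of an unactivated alkene there. The forecaster concluded that the nitro member would have the lower barrier and that the gap would be clear.

The setting, unless another is named: electronic energy, ωB97M-V/def2-TZVP//B3LYP-D3(BJ)/def2-SVP, the gas phase, with a barrier measured from the separated molecules. The blind forecast that the nitro member would have the lower barrier holds: the barrier in electronic energy above the separated molecules at ωB97M-V/def2-TZVP//B3LYP-D3(BJ)/def2-SVP in the gas phase for the trifluoromethoxy member, 20.7 kcal/mol, is higher than that for the nitro member, 17.7 kcal/mol. As for the size of the gap, the blind forecast of 5.0 kcal/mol for the gap by which the nitro member would lie below the other, both barriers taken in electronic energy above the separated molecules at ωB97M-V/def2-TZVP//B3LYP-D3(BJ)/def2-SVP in the gas phase, came out 2.0 kcal/mol too large, which counts as a hit. Read from the nitro member, the barrier in electronic energy above the separated molecules at ωB97M-V/def2-TZVP//B3LYP-D3(BJ)/def2-SVP in the gas phase of the nitro member lies 3.0 kcal/mol below that of the trifluoromethoxy member.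

For the transition states, the charges are IAO charges and the bond orders are of Wiberg's kind, in the IAO basis, at B3LYP-D3(BJ)/def2-SVP. The transition state is early in both members. Start with the bond on C9, the atom that carries the group: the two members are about the same in the share of its change in bond order that N4-C9 has made and the charge on N3, all at the transition state. The other new bond is N3-C7: the share of its change in bond order that N3-C7 has made at the transition state of the nitro member, 45%, is larger than that at the transition state of the trifluoromethoxy member, 38%. At the end of the step stands the ring, and the reaction energy in electronic energy between the separate, relaxed molecules of the two sides at ωB97M-V/def2-TZVP//B3LYP-D3(BJ)/def2-SVP in the gas phase for the nitro member, -33.7 kcal/mol, is higher than that for the trifluoromethoxy member, -35.2 kcal/mol. The two members also carry a second pair of barriers: the barrier in electronic energy above the separated molecules at B3LYP-D3(BJ)/def2-SVP in the gas phase for the nitro member, 10.7 kcal/mol, is lower than that for the trifluoromethoxy member, 13.7 kcal/mol.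

Turning to the atoms themselves, the charge on C9 at the transition state of the nitro member, -0.09 e, is more negative than that at the transition state of the trifluoromethoxy member, 0.05 e, and the charge on N4 at the transition state of the nitro member, -0.18 e, is more positive than that at the transition state of the trifluoromethoxy member, -0.21 e. At the methyl-bearing carbon, the charge on C7 at the transition state of the trifluoromethoxy member, -0.15 e, is more negative than that at the transition state of the nitro member, -0.10 e. Does the charge on C7 go along with the barrier in this pair?

In this pair the lower barrier in electronic energy above the separated molecules at ωB97M-V/def2-TZVP//B3LYP-D3(BJ)/def2-SVP in the gas phase goes with the less negative charge on C7 at the transition state.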